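Start with the groups on the reacting atoms, and read them off the labelled reaction: `Cc1ccc(/[N:7]=[CH:9]/[CH:3]=[CH:8]\[O:4][C:1](C)=O)cc1>>Cc1ccc([N:7]([C:1](C)=O)/[CH:9]=[CH:3]\[CH:8]=[O:4])cc1`. What sits on N7? In the reactant you find a tolyl group there, and N7 is joined to C9 by a double bond, which makes this end an imine. C9 carries one hydrogen and is bonded to C3, and C3 is joined by a double bond to C8. What hangs on C8? An oxygen, O4, and O4 carries the acetyl group, whose carbonyl carbon is C1, so this end of the molecule is an enol ester. C1 is bonded to O4, to its own carbonyl oxygen and to a methyl group. The C3-C8 double bond is drawn cis: C9 and O4 stand on the same side of it. Now count along the chain from N7 to C1: four atoms lie between them, namely C9, C3, C8 and O4.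

Turn to the product. Where has the acetyl group gone? It stands on N7, beside the tolyl group, so the nitrogen end is now an amide, and the oxygen end is an aldehyde with O4 as its carbonyl oxygen. Which bonds must change? N7-C1 forms and O4-C1 breaks: one bond made, one bond broken, and the acetyl group has exchanged oxygen for nitrogen. The double bonds change places as well: C9-C3 rises to a double bond, C8-O4 rises to a double bond, N7-C9 drops to a single bond, and C3-C8 drops to a single bond. The C9-C3 double bond of the product is drawn cis too, with N7 and C8 on the same side of it. How high is the barrier of this step?

No structure was relaxed in a solvent: each number there rests on single points at the gas-phase geometries and is set against the gas phase; energies are electronic, at B3LYP-D3(BJ)/def2-SVP, the barrier counted from the minimum at the reactant end of the path; 0.5 kcal/mol or less counts as about the same. The calculation gives a barrier of 8.8 kcal/mol in the gas phase. The tolyl group stands on N7 on both sides of the reaction as drawn. In acetonitrile the conductor-like model lowers the barrier by 0.9 kcal/mol and SMD lowers it by 0.7 kcal/mol. In toluene the conductor-like model lowers the barrier by 0.4 kcal/mol and SMD lowers it by 0.4 kcal/mol: both count as about the same as in the gas phase. Acetonitrile and toluene leave the barrier about where the other does, 0.5 kcal/mol apart, both in the conductor-like model. C1 keeps its methyl group and its carbonyl oxygen on both sides as drawn. Charges are IAO charges. The labelled atoms are, as drawn, the imine nitrogen N7, the imine carbon C9, the alkene carbons C3 and C8, the ester oxygen O4 and the acetyl carbonyl carbon C1: N7-C1 forms, O4-C1 breaks, C9-C3 and C8-O4 each rise to a double bond, and N7-C9 and C3-C8 each drop to a single bond. At the transition state the labelled atoms bear about as much charge, signs aside, as at the reactant end of the path. In every 100 steps computed alike whose labelled atoms bear about as much charge, signs aside, at the transition state, acetonitrile in the conductor-like model lowers the barrier in 51, raises it in 16 and leaves it about the same in 33: this step belongs to the 51 with the lower barrier; in SMD acetonitrile lowers this step's barrier.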